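`C[Si](C)(C)Oc1cccc(-[c:1]2[n:7][s:8][c:5](=O)[o:9]2)c1`

A: The ring runs C1, N7, S8, C5, O9 and back to C1. C1 carries the aryl ring with its trimethylsilyloxy group, and C5 carries the carbonyl oxygen outside the ring.

B: And the step as drawn?

A: As drawn: `C[Si](C)(C)Oc1cccc(-[c:1]2[n:7][s:8][c:5](=O)[o:9]2)c1>>C[Si](C)(C)Oc1cccc([C:1]#[N+:7][S-:8])c1.O=[C:5]=[O:9]`. As drawn, from left to right, this step is a loss of carbon dioxide from a 1,3,4-oxathiazol-2-one to a nitrile sulfide.

B: Which bonds go?

A: C1-O9 breaks and S8-C5 breaks. C5 leaves with O9 and the carbonyl oxygen, while C1, N7 and S8 stay on the aryl ring as a chain.

B: What would one expect from these structures for the height of the barrier?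

A: The forecaster reasoned that the ring would lose its delocalization across the carbonyl, the ring oxygen and the carbon-nitrogen double bond ahead of any gain in the fragments. It expected carbon dioxide to be a very good leaving fragment that would hold the barrier down. It reasoned that the high-energy nitrile sulfide would leave the step only mildly favourable. The forecaster inferred a barrier from that balance.

B: And for the two bonds that break?

A: The forecaster reasoned that stretching C1-O9 would place partial positive charge on C1, and that the aryl ring and the nitrogen lone pair would stabilize it. It thought positive character would be less comfortable on C5, a carbon bearing two oxygens. It expected C1-O9 to lengthen ahead of S8-C5, with a single transition state and no intermediate. The forecaster judged that a mildly favourable step should place the transition state midway.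

B: Then to the calculation. On what terms do we read it?

A: For the energies, barriers are counted from the minimum at the reactant end of the path; unless something else is named they are given in electronic energy, in the gas phase, at B3LYP-D3(BJ)/def2-SVP. For the bonds, bond orders are Wiberg bond orders in the IAO basis.

B: What stands at C1-O9 and S8-C5 at the start of the stretch?

A: 1% into the stretch of the path in which the bonds change, the electronic energy at B3LYP-D3(BJ)/def2-SVP in the gas phase stands at 6.1 kcal/mol above the minimum at the reactant end of the path; C1-O9 is 1.46 Å long (bond order 0.95), S8-C5 is 1.83 Å long (0.99).

B: How high is the saddle point?

A: The calculation gives a barrier of 32.4 kcal/mol in electronic energy above the minimum at the reactant end of the path at B3LYP-D3(BJ)/def2-SVP in the gas phase. Beside it stands a barrier of 39.8 kcal/mol in electronic energy above the minimum at the reactant end of the path at ωB97M-V/def2-TZVP//B3LYP-D3(BJ)/def2-SVP in the gas phase. The blind forecast of 33.0 kcal/mol for the barrier in electronic energy above the minimum at the reactant end of the path at B3LYP-D3(BJ)/def2-SVP in the gas phase lies 0.6 kcal/mol over the calculated value and counts as a hit.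

B: Where does the transition state lie?

A: The transition state lies at 46% of the stretch of the path in which the bonds change. The blind forecast that the transition state would be central does not hold: judged by how far the bond changes have come, the transition state is late.

B: Do C1-O9 and S8-C5 change together or one after the other?

A: C1-O9 reaches half of its change at 30% of the stretch of the path in which the bonds change. S8-C5 reaches half of its change at 49% of that stretch. The blind forecast that C1-O9 would change before S8-C5 along the path holds: along the path S8-C5 lags behind C1-O9.

B: And the shape of the path?

A: The forecast that the path would run in one stage holds: the path runs in one stage.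

B: What stands at C1-O9 and S8-C5 at the close of the stretch?

A: 99% into the stretch of the path in which the bonds change, the electronic energy at B3LYP-D3(BJ)/def2-SVP in the gas phase stands at 16.9 kcal/mol above the minimum at the reactant end of the path; C1-O9 is 2.54 Å long (bond order 0.02), S8-C5 is 2.70 Å long (0.11). At 99% of that stretch the path is not yet at its end: the energy there lies 9.8 kcal/mol above the minimum at the product end of the path. The calculation closes on a reaction energy in electronic energy between the minima at the two ends of the path at B3LYP-D3(BJ)/def2-SVP in the gas phase that comes to 7.1 kcal/mol. The forecast that the step would be mildly favourable does not hold in electronic energy at this level: between those minima the step is uphill. On the same geometries the more reliable ωB97M-V/def2-TZVP gives this step a reaction energy of +16.4 kcal/mol.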